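Two bonds have to be made in `C/[N+:9]([O-:3])=[CH:5]/c1ccccc1Cl.CC(=O)[C:6]#[CH:2]>>CC(=O)[C:6]1=[CH:2][O:3][N:9](C)[C@H:5]1c1ccccc1Cl`: C5-C6 and O3-C2. As drawn, no bond breaks outright: C5-N9 drops to a single bond, and C6-C2, a triple bond in the open-chain partner, ends as the double bond of the new ring. Reading the atoms: C5 carries one hydrogen and a phenyl ring with chlorine next to the point of attachment, and it is double-bonded to N9, which bears a methyl group and O3. N9 has the formal plus charge, O3 the formal minus. In the other partner, C2 is the terminal carbon with its hydrogen, and C6 carries the acetyl group. So C5 ends up joined to the acetyl-bearing carbon and O3 to the terminal carbon. The product is a five-membered ring of C5, C6, C2, O3 and N9, with the formal charges gone.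

As drawn, from left to right, this step is a 1,3-dipolar cycloaddition of a nitrone to an alkyne.

At the saddle point the reacting atoms form a ring of five atoms. That saddle point and the minima on both sides were optimised at B3LYP-D3(BJ)/def2-SVP, and every other level in these notes is a single point on those geometries. Open questions for me: how high is the barrier at each level? How far does each other level shift it, and in which direction? And what does the reaction energy come to at each level?

Energies are given in electronic energy at B3LYP-D3(BJ)/def2-SVP in the gas phase and a barrier is counted from the separated molecules, unless something else is named.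

Shifts go down here before any barrier, starting with the dispersion term on the geometry's own level. At B3LYP-D3(BJ)/def2-SVP, in electronic energy, the D3(BJ) dispersion term lowers the barrier, counted from the separated molecules, by 10.8 kcal/mol. Next is M06-2X/def2-TZVP, with another functional and another basis set. Set against B3LYP-D3(BJ)/def2-SVP, M06-2X/def2-TZVP//B3LYP-D3(BJ)/def2-SVP raises the barrier, counted from the separated molecules, by 6.0 kcal/mol; both barriers are in electronic energy in the gas phase. The remaining two levels share one functional and differ in basis set. Set against B3LYP-D3(BJ)/def2-SVP, ωB97X-D/6-311+G(d,p)//B3LYP-D3(BJ)/def2-SVP raises the barrier, counted from the separated molecules, by 5.5 kcal/mol; both barriers are in electronic energy in the gas phase. Set against B3LYP-D3(BJ)/def2-SVP, ωB97X-D/def2-TZVP//B3LYP-D3(BJ)/def2-SVP raises the barrier, counted from the separated molecules, by 7.4 kcal/mol; both barriers are in electronic energy in the gas phase.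

Now the barriers themselves, level by level, in that same order. On the geometries optimised at B3LYP-D3(BJ)/def2-SVP, the saddle point's and those of the minima on both sides, the barrier in electronic energy above the separated molecules in the gas phase comes to 3.5 kcal/mol at B3LYP-D3(BJ)/def2-SVP, 14.3 kcal/mol at B3LYP/def2-SVP, 9.5 kcal/mol at M06-2X/def2-TZVP, 9.0 kcal/mol at ωB97X-D/6-311+G(d,p) and 10.9 kcal/mol at ωB97X-D/def2-TZVP.

Last question: the whole step, from the two reactants to the ring. Back at the geometry's own level, the calculation has a reaction energy of -52.6 kcal/mol at B3LYP-D3(BJ)/def2-SVP in the gas phase, in electronic energy, between the separate, relaxed molecules of the two sides. The version of that level stripped of the dispersion term comes to a reaction energy of -42.8 kcal/mol at B3LYP/def2-SVP//B3LYP-D3(BJ)/def2-SVP in the gas phase, in electronic energy, between the separate, relaxed molecules of the two sides. The third level in my order has a reaction energy of -50.1 kcal/mol at M06-2X/def2-TZVP//B3LYP-D3(BJ)/def2-SVP in the gas phase, in electronic energy, between the separate, relaxed molecules of the two sides. Then comes a reaction energy of -52.6 kcal/mol at ωB97X-D/6-311+G(d,p)//B3LYP-D3(BJ)/def2-SVP in the gas phase, in electronic energy, between the separate, relaxed molecules of the two sides. The list closes with a reaction energy of -51.4 kcal/mol at ωB97X-D/def2-TZVP//B3LYP-D3(BJ)/def2-SVP in the gas phase, in electronic energy, between the separate, relaxed molecules of the two sides.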